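`N#CC[C:1]#[N+:7][S-:5].C/[CH:3]=[N:9]/c1ccc(Cl)cc1>>C[C@@H:3]1[S:5][N:7]=[C:1](CC#N)[N:9]1c1ccc(Cl)cc1`

`FC(F)[C:1]#[N+:7][S-:5].C/[CH:3]=[N:9]/c1ccc(Cl)cc1>>C[C@H:3]1[S:5][N:7]=[C:1](C(F)F)[N:9]1c1ccc(Cl)cc1`

One class holds both reactions shown: taken from left to right as drawn, either one is a 1,3-dipolar cycloaddition of a nitrile sulfide to an imine.

Same in the cyanomethyl member and the difluoromethyl member: the imine on the left-hand side, with a methyl group on C3 and a chlorophenyl group on N9. Next to it on the left of each stands a nitrile sulfide, a three-atom chain running C1, N7, S5, with a formal plus charge on N7 and a formal minus charge on S5. The right-hand side of each reaction is one neutral molecule built on a five-membered ring. Its ring atoms, in order, are C3, S5, N7, C1 and N9, with N9 joined back to C3. Note for later, told once for both reactions: C1-N9 forms and S5-C3 forms, and these two bonds are absent on the left. No bond is gone altogether. C1-N7 is a triple bond on the left and a double bond on the right, and N9-C3 drops to a single bond. The formal charges on N7 and S5 are gone on the right.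

The one changed group is the one on C1. In the cyanomethyl member it is a methylene carbon carrying a cyano group; in the difluoromethyl member it is one carbon carrying two fluorines and a hydrogen. On both sides of each reaction that group is bonded straight to C1, an atom whose bonds change.

Both reaction energies are defined alike: the difference between the separate, relaxed molecules of the two sides, with the left-hand side subtracted; the structures of reactants and products were optimised once, in the gas phase, and both media use them; lower means more negative or less positive, and a lower member is named only where the two differ by more than 1.0 kcal/mol; neither the kind of energy nor the level changes: each number is an electronic reaction energy at B3LYP-D3(BJ)/def2-SVP.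

The cyanomethyl member's reaction energy in the gas phase amounts to -46.9 kcal/mol, the difluoromethyl member's to -47.3 kcal/mol: too close to call, the difference being 0.4 kcal/mol.

Taken in a conductor-like polarizable continuum model of toluene, the reaction energy is -44.8 kcal/mol in the cyanomethyl member's case and -46.3 kcal/mol in the difluoromethyl member's: a difference of 1.5 kcal/mol, and the difluoromethyl member lies lower.

On paper, the difluoromethyl member's reaction forwards and the cyanomethyl member's backwards add up to an exchange, whose energy is the difluoromethyl member's reaction energy less the cyanomethyl member's.

Putting the conductor-like model of toluene in place of the gas phase shifts the cyanomethyl member's reaction energy by +2.1 kcal/mol and the difluoromethyl member's by +1.0 kcal/mol; that takes the difference from -0.4 kcal/mol to -1.5 kcal/mol: a change of 1.1 kcal/mol.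

For 67 counted pairs from 56 reactions of the class, one reaction energy shifts by 1.3 kcal/mol and a pair's difference by 0.9 kcal/mol (median sizes); in eight pairs out of ten the difference changes by 1.2 kcal/mol at most; ranking is possible in the gas phase for 51 pairs: in the conductor-like model of toluene the ranking comes out the same in 50, opposite in none, too close to call in 1; the pairs counted for the class include this pair.

For a pair of the class that was not counted, the difference in the gas phase serves as the estimate in the conductor-like model of toluene, to within 1.2 kcal/mol eight times out of ten; the ranking is kept in 50 of 51 ranked pairs; one reaction energy alone shifts by 1.3 kcal/mol in the median, more than the 0.9 kcal/mol of a difference but short of double; what is measured is the change of medium, not the error of the continuum model.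

This pair's own difference changes by 1.1 kcal/mol between the two settings, within the rule's 1.2 kcal/mol; the call is too close in the gas phase; in the conductor-like model of toluene the lower reaction energy belongs to the difluoromethyl member.

How often such an estimate holds was counted on some computed cases of the class; for further cases it may hold less often.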